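`CC(C)C/[CH:5]=[CH:2]/[CH2:1][SiH:6](C)C>>CC(C)C[C@H:5]([CH:2]=[CH2:1])[SiH:6](C)C`

`C[SiH:6](C)[CH2:1]/[CH:2]=[CH:5]/c1cccc([N+](=O)[O-])c1>>C[SiH:6](C)[C@H:5](c1cccc([N+](=O)[O-])c1)[CH:2]=[CH2:1]`

One class holds both reactions shown: taken from left to right as drawn, either one is a 1,3-silyl shift of an allylsilane.

One change separates the two: the group on C5 is isobutyl in the isobutyl member and 3-nitrophenyl in the 3-nitrophenyl member. On the left-hand side of each reaction stands an open-chain alkene: C5 carries that group and is double-bonded to C2, C2 is bonded to the methylene carbon C1, and C1 carries Si6, a silicon with two methyl groups and one hydrogen. On the right-hand side stands an isomer: C1 is a methylene end double-bonded to C2, and C5 is a saturated carbon carrying the varied group, one hydrogen, C2 and Si6.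

Bookkeeping, the same for both members: Si6-C5 forms and Si6-C1 breaks. C1-C2 rises to a double bond and C2-C5 drops to a single bond.

The varied group sits directly on C5 on both sides, so it is on an atom whose bonds change. In the isobutyl member, C5 is attached to the group's methylene carbon, and the branching carbon with its two methyl groups lies one atom beyond that. In the 3-nitrophenyl member, C5 is attached directly to a ring carbon, and the nitro group stands on the ring, meta to that carbon.

Structures are not part of the comparison: reactants and products are those optimised at B3LYP-D3(BJ)/def2-SVP for both levels; two reaction energies within 1.0 kcal/mol of each other are too close to call; otherwise the more negative one is named as the lower; a reaction energy is, for both members, the difference between the reactant and the product, each at its lowest located minimum, left-hand side subtracted from right-hand side; what is compared throughout is the electronic reaction energy in the gas phase.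

The isobutyl member's reaction energy at B3LYP/def2-SVP amounts to 5.4 kcal/mol, the 3-nitrophenyl member's to 8.6 kcal/mol, so that the isobutyl member lies 3.2 kcal/mol lower.

For the reaction energy at B3LYP-D3(BJ)/def2-SVP the calculation returns 3.2 kcal/mol for the isobutyl member and 5.5 kcal/mol for the 3-nitrophenyl member: the isobutyl member is lower in reaction energy by 2.3 kcal/mol.

The 3-nitrophenyl member's reaction energy less the isobutyl member's equals the energy of an exchange on paper, in which the 3-nitrophenyl member's reaction runs forwards and the isobutyl member's backwards.

Between B3LYP/def2-SVP and B3LYP-D3(BJ)/def2-SVP the shifts in reaction energy are -2.2 kcal/mol for the isobutyl member, -3.1 kcal/mol for the 3-nitrophenyl member; that takes the difference from +3.2 kcal/mol to +2.3 kcal/mol: a change of 0.9 kcal/mol.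

Within the class (245 counted pairs from 186 reactions), the median sizes are 2.2 kcal/mol for the shift of a reaction energy and 0.6 kcal/mol for the change of a difference; in eight pairs out of ten the change stays at 1.2 kcal/mol or less; ranking is possible at B3LYP/def2-SVP for 117 pairs: at B3LYP-D3(BJ)/def2-SVP the ranking comes out the same in 106, opposite in 1, too close to call in 10; this pair is part of that count.

On a further pair from this class, carry the difference at B3LYP/def2-SVP over unchanged; eight times out of ten the difference at B3LYP-D3(BJ)/def2-SVP lies within 1.2 kcal/mol of that; the lower member stays the lower in 106 of 117 pairs that can be ranked; for a single reaction energy the median shift is 2.2 kcal/mol, two times the difference's 0.6 kcal/mol or more; agreement between the two settings is counted; the accuracy of either level is a separate matter.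

This pair's own difference changes by 0.9 kcal/mol between the two settings, within the rule's 1.2 kcal/mol; the ranking is the same both times: the isobutyl member lies lower at B3LYP/def2-SVP and at B3LYP-D3(BJ)/def2-SVP.

How often such an estimate holds was counted on some computed cases of the class; for further cases it may hold less often.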